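`[CH:5]#[N+:3][CH2-:4].C[C:6]#[C:1]c1cccnc1>>C[C:6]1=[C:1](c2cccnc2)[CH2:4][N:3]=[CH:5]1`

`C[C:5]#[N+:3][CH2-:4].C[C:6]#[C:1]c1cccnc1>>C[C:5]1=[N:3][CH2:4][C:1](c2cccnc2)=[C:6]1C`

The two reactions shown share their class: either one, taken from left to right as drawn, is a 1,3-dipolar cycloaddition of a nitrile ylide to an alkyne.

The single change between the two structures is the group on C5: the hydrogen member carries a hydrogen atom there, the methyl member a methyl group. On the left-hand side of each reaction stand two molecules. One is the nitrile ylide, a chain of C5, N3 and C4 with a carbon-nitrogen triple bond at C5, a positive formal charge on N3 and a negative one on the methylene end C4. The other is the alkyne, with a carbon-carbon triple bond between C6 and C1, a methyl group on C6 and a pyridine ring on C1. On the right-hand side stands one molecule, which contains a new five-membered ring with one nitrogen atom in it. The bonds C5-C6 and C4-C1 are the two that the left-hand side lacks, and they close that ring. No bond of the left-hand side is gone. C6-C1 is a double bond on the right, the carbon-nitrogen bond at C5 is a double bond to N3, and the two formal charges are absent. The group that differs stands directly on an atom whose bonds change, on both sides: on the left on the nitrile carbon C5, on the right on the ring carbon C5, which is bonded to N3 and C6.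

What is compared throughout is the electronic reaction energy at B3LYP-D3(BJ)/def2-SVP; the four numbers rest on the structures optimised in the gas phase; reaction energies are ranked with their signs, the more negative being the lower, and not ranked at 1.0 kcal/mol or less apart; right-hand side less left-hand side, taken between the separate, relaxed molecules of the two sides: that is either member's reaction energy. Taken in the gas phase, the reaction energy is -89.5 kcal/mol in the hydrogen member's case and -90.7 kcal/mol in the methyl member's; the difference comes to 1.2 kcal/mol, and the lower value belongs to the methyl member. For the reaction energy in a conductor-like polarizable continuum model of toluene the calculation returns -89.2 kcal/mol for the hydrogen member and -90.7 kcal/mol for the methyl member: a difference of 1.5 kcal/mol, and the methyl member lies lower. The difference, the methyl member's reaction energy less the hydrogen member's, is what a formal exchange would cost or give: the methyl member's reaction forwards together with the hydrogen member's backwards. Between the gas phase and the conductor-like model of toluene the shifts in reaction energy are +0.3 kcal/mol for the hydrogen member, 0.0 kcal/mol for the methyl member; the difference was -1.2 kcal/mol and becomes -1.5 kcal/mol: a change of 0.3 kcal/mol. The count for this class covers 175 pairs built from 187 reactions: the median shift of a reaction energy is 0.6 kcal/mol in size, the median change of a difference 0.2 kcal/mol; eight in ten differences change by 0.3 kcal/mol or less; a lower member is named in the gas phase in 99 pairs; in the conductor-like model of toluene that member stays lower in 93, gives way in none, and the call is too close in 6; this pair was itself counted. For a pair of the class that was not counted, the difference in the conductor-like model of toluene can be put equal to the one in the gas phase, a rule that is off by 0.3 kcal/mol or less eight times out of ten; in 93 of the 99 ranked pairs the lower member stays the same; the 0.2 kcal/mol of a difference compares with 0.6 kcal/mol for a reaction energy on its own: at least double; the accuracy of the continuum model is not what these counts test. In this pair the difference changes by 0.3 kcal/mol, within the rule's 0.3 kcal/mol; the ranking is the same both times: the methyl member lies lower in the gas phase and in the conductor-like model of toluene.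

How often such an estimate holds was counted on some computed cases of the class; for further cases it may hold less often.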